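`CC(C)[C:9]#[N+:3][O-:2].C/[CH:6]=[CH:4]/Br>>CC(C)[C:9]1=[N:3][O:2][C@H:4](Br)[C@H:6]1C`

`CC(C)[C:9]#[N+:3][O-:2].C/[CH:6]=[CH:4]/C=O>>CC(C)[C:9]1=[N:3][O:2][C@@H:4](C=O)[C@@H:6]1C`

Read from left to right, both reactions drawn here are of one class: each is a 1,3-dipolar cycloaddition of a nitrile oxide to an alkene.

Same in both: the nitrile oxide, with its isopropyl group on C9 and the chain C9, N3, O2, and the alkene's methyl group on C6. In the bromo member and in the formyl member alike, C6 and C4 are joined by a double bond, and each of these two carbons carries one hydrogen. Two bonds form: C9-C6, joining the nitrile oxide carbon to the alkene carbon with the methyl group, and O2-C4, joining the nitrile oxide oxygen to the other alkene carbon. No bond breaks outright. C6-C4 drops to a single bond, and the triple bond C9-N3 ends up as a double bond. What differs is the one group on C4: a bromine atom in the bromo member, a formyl group in the formyl member. C4 is one of the atoms that takes a new bond, so the changed group sits directly on a reacting atom. The formyl group's own carbon-oxygen double bond is drawn unchanged on both sides. Each product is a five-membered ring of C9, N3, O2, C4 and C6, and C9-N3 is its one ring double bond, with the changed group still on C4.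

The energies in both media rest on the geometries optimised in the gas phase; gaps of 1.0 kcal/mol or less are left uncalled; the numbers compared are electronic energies at B3LYP-D3(BJ)/def2-SVP; either member's barrier starts from the separated molecules.

In the gas phase one finds a barrier of 10.6 kcal/mol for the bromo member and of 6.7 kcal/mol for the formyl member, a gap of 3.9 kcal/mol with the formyl member as the lower.

In a conductor-like polarizable continuum model of acetonitrile the barrier is 11.8 kcal/mol for the bromo member and 9.5 kcal/mol for the formyl member, a gap of 2.3 kcal/mol with the formyl member as the lower.

With the change of medium the bromo member's barrier moves by +1.2 kcal/mol and the formyl member's by +2.8 kcal/mol; with its sign, as the formyl member's barrier less the bromo member's, the gap reads -3.9 kcal/mol and then -2.3 kcal/mol: a move of 1.6 kcal/mol.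

With 781 pairs of 884 reactions of this class counted, 1.6 kcal/mol is the median size of a barrier's move and 0.3 kcal/mol that of a gap's; eight of ten gaps move by 0.7 kcal/mol or less; the order that is called in the gas phase, in 445 pairs, stands in the conductor-like model of acetonitrile in 388, is turned round in 1 and is too close to call in 56; this pair is among those counted.

Should a further pair of this class come up, the gap in the gas phase carries over to the conductor-like model of acetonitrile as it is, within 0.7 kcal/mol in eight cases of ten; a single barrier is another matter: its median move, 1.6 kcal/mol, is at least twice the gap's, 0.3 kcal/mol; what is counted is what the change of medium does to a pair's gap, not the error of the continuum model.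

For this pair the gap's move is 1.6 kcal/mol: beyond the 0.7 kcal/mol that covers eight cases of ten; and the order stands: the lower barrier is the formyl member's in the gas phase and in the conductor-like model of acetonitrile.

How often such an estimate holds was counted on some computed cases of the class; for further cases it may hold less often.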